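Acetic acid `CC(=O)O` and the ketone `CC(=O)C(C)C` are drawn as giving formic acid and an epoxide: `O=[C:9](O)[CH3:2].CC(C)[C:1](C)=[O:6]>>O=[CH:9]O.CC(C)[C:1]1(C)[O:6][CH2:2]1`. How high is the barrier, and what kind of transition state is it? Give the answer in the following convention. The saddle point and the energies are the RGD1 data set's: electronic energies at B3LYP-D3/TZVP in the gas phase, each side as the set optimised it, each molecule on its own. The set assigned the saddle point to this reaction with a trained classifier and reports no path followed from it at a DFT level. Bond orders (Wiberg, IAO basis) and IAO charges are ours, at B3LYP-D3(BJ)/def2-SVP on the set's geometries.

Read the structures. In the acid, C2 is a methyl carbon bonded to the carboxyl carbon C9 and carrying H2. In the ketone, C1 is the carbonyl carbon and O6 its oxygen. In the products, the former H2 is bonded to C9, which makes formic acid, and C2 is a methylene group bonded to both C1 and O6 in a three-membered ring. So C2-H2 breaks and C2-C9 breaks, while C9-H2 forms, C1-C2 forms and O6-C2 forms. C1-O6 drops to a single bond.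

Five bonds are made or lost in a single step, and that raises several questions. How far has the hydrogen shifted at the saddle point, compared with the carbon-carbon bond it leaves beside it? In the optimised structure C2-H2 stands at 82% of its change in bond order at the transition state, and C9-H2 stands at 75% of its change in bond order. For the link to the carboxyl carbon, C2-C9 stands at 37% of its change in bond order.

Which of the two ring bonds has come further? Here C1-C2 stands at 46% of its change in bond order, and O6-C2 stands at 28% of its change in bond order.

What kind of transition state does that make overall? Across the set, the several forming and breaking bonds have made 54% of their change in bond order on average, and the transition state is central.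

How high is the climb, and what does the step cost or return? The calculation finds a barrier above the separate reactants that comes to 99.2 kcal/mol. Between the two sides there is a reaction energy of 33.4 kcal/mol. The way back has a reverse barrier of 65.7 kcal/mol above the separate products.

In short: a barrier of 99.2 kcal/mol above the separate reactants at B3LYP-D3/TZVP; a central transition state.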